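The question is which bonds are made and which are lost in the step `Fc1ccc([C:9]#[N+:3][O-:4])cc1.CC(=O)[C:1]#[CH:5]>>CC(=O)[c:1]1[c:9](-c2ccc(F)cc2)[n:3][o:4][cH:5]1`, between which labelled atoms, and what stands at each reacting atom.

C9-C1 and O4-C5 have to be made, two new bonds, and no bond has to be broken.

As drawn, from left to right, this step is a 1,3-dipolar cycloaddition of a nitrile oxide to an alkyne.

The nitrile oxide is `[O-:4][N+:3]#[C:9]c1ccc(F)cc1`. Its three reacting atoms form a chain from C9 through N3 to O4. C9 is triple-bonded to N3, N3 bears a formal positive charge, and O4 bears a formal negative charge and has N3 as its one partner. Beyond the chain, C9 carries a para-fluorophenyl group.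

The alkyne is `[CH:5]#[C:1]C(C)=O`. Its triple bond lies between C1 and C5. C1 carries an acetyl group, bonded through the carbonyl carbon, and C5 carries a hydrogen atom.

The product is `CC(=O)[c:1]1[cH:5][o:4][n:3][c:9]1-c1ccc(F)cc1`, a single molecule, an isoxazole, with a five-membered ring of O4, N3, C9, C1 and C5. The new bonds pair the aryl-bearing C9 with the acetyl-bearing C1, and O4 with the hydrogen-bearing C5. The acetyl group and the para-fluorophenyl group stand on neighbouring ring atoms, and the hydrogen atom stands on the ring carbon bonded to oxygen. C9-N3 drops to a double bond. C1-C5 drops to a double bond in the same step. N3 and O4 bear no formal charge in the product.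

The two levels differ in how the energy is computed, not in the structures: the geometries are those of B3LYP-D3(BJ)/def2-SVP; the comparison is of electronic energies in the gas phase; by reaction energy is meant the difference between the separate, relaxed molecules of the two sides.

For this step the calculation gives a reaction energy of -80.9 kcal/mol at M06-2X/def2-TZVP and of -85.5 kcal/mol at ωB97M-V/def2-TZVP: the reaction energy shifts by -4.6 kcal/mol.

Over 373 counted steps of this class, the median shift is -4.8 kcal/mol and eight of ten fall between -5.6 kcal/mol and -4.0 kcal/mol; this step, one of those counted, lies inside that span.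

For a further step in this class, the estimate of the reaction energy at ωB97M-V/def2-TZVP is the value at M06-2X/def2-TZVP less 4.8 kcal/mol; 0.8 kcal/mol is the margin (how far that span reaches from its median); such a margin covers the move from one level to the other and says nothing of the error left at the second.

Worked on this step, -80.9 kcal/mol less 4.8 kcal/mol makes -85.7 kcal/mol; the calculation at ωB97M-V/def2-TZVP has -85.5 kcal/mol, 0.2 kcal/mol away, inside the margin; the rule aside, 4.6 kcal/mol separates the value at M06-2X/def2-TZVP from the value at ωB97M-V/def2-TZVP.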